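Let us begin with what the forecaster could see and what it could not: the structures, the bonds that change, the level and the medium, and no number from the calculation. We put the step on the board: `CCC(=O)[N-:6][N+:5](C)=[CH2:9].NC(=O)[CH:7]=[CH2:8]>>CCC(=O)[N:6]1[N:5](C)[CH2:9][C@H:7](C(N)=O)[CH2:8]1`. The step drawn here, read from left to right, is a 1,3-dipolar cycloaddition of an azomethine imine to an alkene. Partner A is `[CH2:9]=[N+:5](C)[N-:6]C(=O)CC`, which bears N5, N6 and C9, and partner B is `[CH2:8]=[CH:7]C(N)=O`, which bears C7 and C8.

Let us read the drawing before anything else. N6 carries the acyl group and a negative charge, N5 carries the methyl group and a positive charge, and C9 is the methylene end of partner A. In partner B, C7 bears the carbamoyl group and C8 is the methylene end. C9-C7 and N6-C8 are the two bonds that form. C9-N5 and C7-C8 each drop to a single bond. The product carries a five-membered ring.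

Now we follow the forecaster's reasoning. The forecaster reasoned that partner A would supply the occupied orbital and partner B the empty one. It reasoned that C8 would be the electrophilic end of partner B. The forecaster judged N6 to be the more nucleophilic end of partner A, even with the acyl group draining it. From this one would expect N6-C8 to be the shorter of the forming bonds at the transition state. The forecaster judged C7 to be the less reactive position, so C9-C7 should be the longer bond. The forecaster argued that a barrier counted from the separated molecules would carry an entropic cost for bringing the two partners together and freezing their arrangement. The forecaster concluded that the transition state should lie early, since both forming bonds would still be long.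

Now we turn to the calculation. The path runs in one stage. We begin at the saddle point, where the optimised structure has N6-C8 at 2.11 Å at the transition state. The forecast of 2.15 Å for N6-C8 turned out 0.04 Å too long, which counts as a hit. The same structure has C9-C7 at 2.37 Å. The forecast of 2.40 Å for C9-C7 turned out 0.03 Å too long, which counts as a hit. For comparison we write beside them N6-C8 at 1.47 Å at the product end of the path and C9-C7 at 1.56 Å.

Next we want bond orders, so we fix their meaning: the charges are IAO charges and the bond orders are of Wiberg's kind, in the IAO basis, at B3LYP-D3(BJ)/def2-SVP. At the saddle point we read N6-C8 with a bond order of 0.37 at the transition state and C9-C7 with a bond order of 0.27. The two bonds drawn double in the reactants appear as C9-N5 with a bond order of 1.47 and C7-C8 with a bond order of 1.50. N6-C8 stands at 35% of its change in bond order, and C9-C7 stands at 26% of its change in bond order. On average the two forming bonds stand at 30% of their change in bond order, with a synchronicity of 0.85 at the transition state. The blind forecast that the transition state would be early holds: the saddle point is early.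

That brings us to the energies, and we settle the convention once: here the level is ωB97M-V/def2-TZVP//B3LYP-D3(BJ)/def2-SVP in the gas phase, energies are told in free energy (harmonic, 1 M) and a barrier is measured from the separated molecules, save where something else is named. Bending the molecules into shape has its price: the electronic distortion energy of partner A at B3LYP-D3(BJ)/def2-SVP in the gas phase, 12.2 kcal/mol, is larger than that of partner B, 6.6 kcal/mol. Once so bent, the pair meets with an electronic interaction energy of -19.4 kcal/mol between the two distorted partners at the transition state at B3LYP-D3(BJ)/def2-SVP in the gas phase. Across the whole step the calculation has a reaction energy of -33.1 kcal/mol at ωB97M-V/def2-TZVP//B3LYP-D3(BJ)/def2-SVP in the gas phase, in free energy (harmonic, 1 M), between the separate, relaxed molecules of the two sides.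

Now the height of the saddle point. The calculation gives a barrier of 18.7 kcal/mol at ωB97M-V/def2-TZVP//B3LYP-D3(BJ)/def2-SVP in the gas phase, in free energy (harmonic, 1 M), above the separated molecules. The blind forecast of 22.0 kcal/mol for the barrier in free energy (harmonic, 1 M) above the separated molecules at ωB97M-V/def2-TZVP//B3LYP-D3(BJ)/def2-SVP in the gas phase turned out 3.3 kcal/mol too high.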